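A: The problem as set. Take the step `C/[C:8]([C:9]#N)=[CH:6]/[OH:2]>>C[C:8]#[CH:6].N#[C:9][OH:2]`, in which one reactant gives two products. How high is the barrier, and what is the reaction energy? The convention: what follows is electronic energy at B3LYP-D3/TZVP in the gas phase wherever nothing else is named, with each barrier counted from the reactant as the data set optimised it on its own. The RGD1 data set reports no path followed from this saddle point at a DFT level; it assigned the saddle point to this reaction with a trained classifier; the energies, at B3LYP-D3/TZVP, are the set's own, and the bond orders and charges are ours, at B3LYP-D3(BJ)/def2-SVP on the set's geometries.

B: Begin with the structures. What is bonded to what?

A: In the reactant, C8 bears a methyl group and the cyano carbon C9, and it is doubly bonded to C6. C6 bears a hydrogen and the hydroxyl oxygen O2. In the products the hydroxyl group sits on C9, and the three-carbon fragment is an alkyne.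

B: So which bonds change?

A: O2-C9 forms. C8-C9 breaks, and C6-O2 breaks. No hydrogen changes its partner. The four reacting atoms C6, C8, C9 and O2 make a ring of four at the transition state.

B: What would someone who sees only the drawings say about the height?

A: The forecaster reasoned that a four-membered arrangement in a neutral closed-shell molecule should suffer from poor orbital overlap. It reasoned that both breaking bonds are strong sigma bonds, one to a vinylic carbon and one to a nitrile carbon. The forecaster thought the methyl group a spectator, and it thought the lone pair on oxygen would give some help toward the cyano carbon. The forecaster judged the departure of oxygen from a carbon that becomes an alkyne carbon to be costly. The barrier was expected to lie above that of an allowed pericyclic step.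

B: And the geometry?

A: The forecaster pictured a saddle point late in bond breaking, with both breaking bonds expected to be stretched. It expected the carbon-carbon bond to be the longer of the two.

B: Now the calculation. How high is the climb?

A: The calculation gives a barrier in electronic energy at B3LYP-D3/TZVP in the gas phase (above the reactant as the data set optimised it on its own) that comes to 93.7 kcal/mol. On that height: the blind forecast of 72.0 kcal/mol for the barrier in electronic energy at B3LYP-D3/TZVP in the gas phase (above the reactant as the data set optimised it on its own) was 21.7 kcal/mol too low.

B: What about the two sides against each other?

A: The calculation gives a 48.4 kcal/mol reaction energy in electronic energy at B3LYP-D3/TZVP in the gas phase (between the molecules of the two sides, each as the data set optimised it on its own). For the way back it gives a reverse barrier of 45.2 kcal/mol in electronic energy at B3LYP-D3/TZVP in the gas phase (above the separate products, each as the data set optimised it on its own).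

B: Then the ring itself. What are the distances?

A: The calculated saddle point shows lengths of 1.50 Å for O2-C9 and 1.57 Å for C8-C9 and 1.97 Å for C6-O2 at the transition state. On the carbon-oxygen bond that breaks: the forecast of 1.95 Å for C6-O2 was 0.02 Å too short, which counts as a hit. On the carbon-carbon bond that breaks: the forecast of 2.05 Å for C8-C9 was 0.48 Å too long.

B: Distances are one measure. How far has each bond changed?

A: A definition is needed here: by bond order is meant the Wiberg bond order in the IAO basis, by charge the IAO charge, at B3LYP-D3(BJ)/def2-SVP on the data set's geometries. On the bonds of oxygen: C6-O2 stands at 63% of its change in bond order at the transition state, and O2-C9 stands at 62% of its change in bond order. On the carbon-carbon bond: C8-C9 stands at 28% of its change in bond order.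

B: How do the two breaking bonds compare directly?

A: By the calculation, the bond order of C6-O2 at the transition state, 0.42, is smaller than that of C8-C9, 0.80. The calculation also gives C8-C6 with a bond order of 2.03 at the transition state.

B: Is there charge on the migrating oxygen?

A: The calculation gives O2 with a charge of -0.46 e and C9 with a charge of 0.23 e.

B: And where does the saddle point stand overall?

A: By the calculation, on average the three forming and breaking bonds stand at 51% of their change in bond order, and the saddle point is central. The calculation gives a synchronicity of 0.77 at the transition state.

The answer: a barrier of 93.7 kcal/mol in electronic energy at B3LYP-D3/TZVP in the gas phase (above the reactant as the data set optimised it on its own); a reaction energy of 48.4 kcal/mol in electronic energy at B3LYP-D3/TZVP in the gas phase (between the molecules of the two sides, each as the data set optimised it on its own).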